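`C[C:1]1=[C:8](c2ncco2)[CH2:9][N:7]=[N:5][CH2:3]1`

Let us start with what you can read straight off the drawing. The reactant is a six-membered ring with two nitrogens side by side. C1 carries a methyl group. Its neighbour C8 carries an oxazole ring, attached through the ring carbon that sits between the oxygen and the nitrogen. Next to these two stand the methylene carbons: C3 is joined to C1, and C9 is joined to C8. Each of them is bonded to one nitrogen, C3 to N5 and C9 to N7, and N5 and N7 are joined to each other by a double bond. So the ring runs C1, C8, C9, N7, N5, C3 and back to C1.

Write the step out: `C[C:1]1=[C:8](c2ncco2)[CH2:9][N:7]=[N:5][CH2:3]1>>C[C:1]([C:8](c1ncco1)=[CH2:9])=[CH2:3].[N:7]#[N:5]`. The step drawn here, read from left to right, is a retro-Diels-Alder loss of dinitrogen from a 3,6-dihydropyridazine to a diene.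

What has to happen, going by the drawing? Two bonds break, C9-N7 and C3-N5. C9-C8 rises to a double bond, and so does C1-C3. C8-C1, double in the ring, drops to a single bond. N5-N7 leaves as the triple bond of dinitrogen. On the right you find two molecules where the left had one: dinitrogen, and a diene that keeps the methyl group on C1 and the oxazole ring on C8. As drawn, the oxazole ring comes through the step intact.

Now put yourself in the place of a forecaster who had nothing but these structures. What would such a mind say? The forecaster reasoned that electrons should shift in a cycle. It concluded that no intermediate would be needed and that the path should run in one stage. It expected a large driving force from the strong triple bond of dinitrogen and from a diene conjugated into the oxazole ring. It reasoned that so exothermic a fragmentation should have an early transition state. The forecaster guessed a figure for the barrier too; it reasoned that a cyclic azo unit should give up dinitrogen readily. The forecaster reasoned that C9-N7 should run ahead of C3-N5, on the mistaken premise that the allylic character developing over C9, C8 and C1 would spread into the oxazole ring; in fact that ring sits on the middle carbon, C8, and an allyl unit carries its charge or radical at its ends. On that premise, the forecaster thought the methyl group on C1 would help far less.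

Now let us walk along the path and turn to the calculation. What follows is electronic energy at B3LYP-D3(BJ)/def2-SVP in the gas phase wherever nothing else is named, with each barrier counted from the minimum at the reactant end of the path. Charges are IAO charges and bond orders are Wiberg bond orders in the IAO basis.

You want your eye on two distances, the two carbon-nitrogen bonds that have to break. 2% into the stretch of the path in which the bonds change, the electronic energy at B3LYP-D3(BJ)/def2-SVP in the gas phase stands at 3.2 kcal/mol above the minimum at the reactant end of the path; C9-N7 is 1.54 Å long (bond order 0.92), C3-N5 is 1.59 Å long (0.89).

Now move on to the top of the climb. Where does it come? The transition state comes at 30% of the stretch of the path in which the bonds change. What do the same two bonds look like there? 30% into the stretch of the path in which the bonds change, the electronic energy at B3LYP-D3(BJ)/def2-SVP in the gas phase stands at 11.8 kcal/mol above the minimum at the reactant end of the path; C9-N7 is 1.76 Å long (bond order 0.63), C3-N5 is 1.93 Å long (0.52).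

How high is this pass, then? The calculation finds a barrier in electronic energy above the minimum at the reactant end of the path at B3LYP-D3(BJ)/def2-SVP in the gas phase that comes to 11.8 kcal/mol. Beside it stands a barrier in electronic energy above the minimum at the reactant end of the path at ωB97M-V/def2-TZVP//B3LYP-D3(BJ)/def2-SVP in the gas phase that comes to 14.7 kcal/mol. The blind forecast of 27.0 kcal/mol for the barrier in electronic energy above the minimum at the reactant end of the path at B3LYP-D3(BJ)/def2-SVP in the gas phase was 15.2 kcal/mol too high.

On the place of the pass along the path, the blind forecast that the transition state would be early does not hold: judged by how far the bond changes have come, the transition state is central. And the overall shape of the path, one hump or several? The forecast that the path would run in one stage holds: the path runs in one stage.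

Do the two carbon-nitrogen bonds change together, or one after the other? C9-N7 is half changed at 40% of the stretch of the path in which the bonds change, and C3-N5 is half changed at 33% of that stretch. As for the sequence, the blind forecast that C9-N7 would change before C3-N5 along the path has the numbers leaning against it: they put C3-N5 ahead, though not by enough on every measure for a firm call.

Now go on past the pass and look at the same two bonds once again. 77% into the stretch of the path in which the bonds change, the electronic energy at B3LYP-D3(BJ)/def2-SVP in the gas phase stands at 9.3 kcal/mol below the minimum at the reactant end of the path; C9-N7 is 2.28 Å long (bond order 0.12), C3-N5 is 2.37 Å long (0.10). The point at 77% of that stretch is not the path's end: its energy stands 19.3 kcal/mol above the minimum at the product end of the path. The step has a reaction energy of -28.6 kcal/mol in electronic energy between the minima at the two ends of the path at B3LYP-D3(BJ)/def2-SVP in the gas phase. B3LYP-D3(BJ)/def2-SVP puts this step's reaction energy too high: on the same geometries ωB97M-V/def2-TZVP gives -34.6 kcal/mol.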